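`C[C:5](/[CH:3]=[C:7](/C(F)F)[CH:8]=[CH2:9])=[C:1]=O`

Look at the drawing and the working parts are easy to find. C1 is the ketene carbon, still carrying its oxygen, and its neighbour C5 bears a methyl group. The chain runs on through C3 to C7, which holds the difluoromethyl group, the one other substituent. C8 comes next, and C9 closes the chain as a plain methylene end.

The step as drawn is `C[C:5](/[CH:3]=[C:7](/C(F)F)[CH:8]=[CH2:9])=[C:1]=O>>C[C:5]1=[CH:3][C:7](C(F)F)=[CH:8][CH2:9][C:1]1=O`.

As drawn, from left to right, this step is a six-electron ring closure of a dienylketene to a cyclohexa-2,4-dienone.

C1-C9 is the new bond. C1-C5, C3-C7 and C8-C9 each drop to a single bond, while C5-C3 and C7-C8 each rise to a double bond.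

Anyone planning around this step needs one figure, and the questions behind that figure are simple. How high is the barrier? From which point on the reactant side is it counted? How much does it move when the method or the surrounding medium changes?

First the ground rules: barriers are counted from the reactant at its lowest located minimum; unless something else is named they are given in electronic energy, in the gas phase, at ωB97M-V/def2-TZVP//B3LYP-D3(BJ)/def2-SVP. On that footing, the calculation finds a barrier in electronic energy above the reactant at its lowest located minimum at ωB97M-V/def2-TZVP//B3LYP-D3(BJ)/def2-SVP in the gas phase that comes to 12.0 kcal/mol.

Now the starting point. There is one molecule here, with no pair of partners to count from. The reactant end of the path is a minimum of its own. Counted from that point, the same saddle point carries a barrier in electronic energy above the minimum at the reactant end of the path at ωB97M-V/def2-TZVP//B3LYP-D3(BJ)/def2-SVP in the gas phase that comes to 9.6 kcal/mol.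

Next, hold the structures still and swap the method. Keeping the structures of the saddle point and of the minima on both sides as B3LYP-D3(BJ)/def2-SVP gave them, the barrier in electronic energy above the reactant at its lowest located minimum in the gas phase is 9.7 kcal/mol at B3LYP-D3(BJ)/def2-SVP, 10.6 kcal/mol at B3LYP/6-31G(d), 9.4 kcal/mol at B3LYP-D3(BJ)/6-31G(d), 12.4 kcal/mol at M06-2X/6-311+G(d,p) and 12.0 kcal/mol at ωB97M-V/def2-TZVP.

Each swap can also be set against the method that supplied the geometries. Taking them in turn, in electronic energy in the gas phase, the change from B3LYP-D3(BJ)/def2-SVP to B3LYP/6-31G(d)//B3LYP-D3(BJ)/def2-SVP moves the barrier, counted from the reactant at its lowest located minimum, by 0.9 kcal/mol, which counts as about the same. Next, in electronic energy in the gas phase, the change from B3LYP-D3(BJ)/def2-SVP to B3LYP-D3(BJ)/6-31G(d)//B3LYP-D3(BJ)/def2-SVP moves the barrier, counted from the reactant at its lowest located minimum, by 0.3 kcal/mol, which counts as about the same. Then, in electronic energy in the gas phase, the change from B3LYP-D3(BJ)/def2-SVP to M06-2X/6-311+G(d,p)//B3LYP-D3(BJ)/def2-SVP raises the barrier, counted from the reactant at its lowest located minimum, by 2.7 kcal/mol.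

Last comes the surrounding medium, with two solvents and two continuum models for each. For the first solvent, going from the gas phase to a conductor-like polarizable continuum model of toluene at B3LYP-D3(BJ)/def2-SVP, in electronic energy, moves the barrier, counted from the reactant at its lowest located minimum, by 0.3 kcal/mol, which counts as about the same. Likewise, going from the gas phase to the SMD (solvation model based on density) continuum model of toluene at B3LYP-D3(BJ)/def2-SVP, in electronic energy, moves the barrier, counted from the reactant at its lowest located minimum, by 0.7 kcal/mol, which counts as about the same. For the second solvent, going from the gas phase to a conductor-like polarizable continuum model of acetonitrile at B3LYP-D3(BJ)/def2-SVP, in electronic energy, moves the barrier, counted from the reactant at its lowest located minimum, by 0.6 kcal/mol, which counts as about the same. Likewise, going from the gas phase to the SMD (solvation model based on density) continuum model of acetonitrile at B3LYP-D3(BJ)/def2-SVP, in electronic energy, lowers the barrier, counted from the reactant at its lowest located minimum, by 1.1 kcal/mol.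

Where does the step lead? It ends with a reaction energy of -34.8 kcal/mol in electronic energy between the minima at the two ends of the path at ωB97M-V/def2-TZVP//B3LYP-D3(BJ)/def2-SVP in the gas phase. It also shows a reaction energy of -33.9 kcal/mol in electronic energy between the minima at the two ends of the path at B3LYP-D3(BJ)/def2-SVP in the gas phase.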